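Start with what the forecaster had on the desk and what it lacked. It had the structures, the bonds that change, the level and the medium. Every number of the calculation stayed hidden from it. You can look at the same drawing: `C[CH:7]=[N+:2]=[N-:3].C[C:1]#[C:4]C1CCC1>>C[C@@H:7]1[N:2]=[N:3][C:4](C2CCC2)=[C:1]1C`. As drawn, from left to right, this step is a 1,3-dipolar cycloaddition of a diazo compound to an alkyne. Partner A is `C[CH:7]=[N+:2]=[N-:3]`, which bears N2, N3 and C7, and partner B is `C[C:1]#[C:4]C1CCC1`, which bears C1 and C4.

Read the drawing before you reason. C7 carries a methyl group and a hydrogen, and N3 is the terminal nitrogen. On the other molecule, C1 carries a methyl group and C4 a cyclobutyl group. C7-C1 and N3-C4 are the two new bonds, and a ring of five atoms closes. C1-C4 is drawn triple on the left and double on the right, and N2-C7 goes from double to single.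

What would somebody make of this with no computer at hand? The forecaster reasoned that the methyl on C7 would make that carbon end more nucleophilic. It judged the alkyne to be electron-neutral and unactivated, with two weakly donating alkyl groups on it. The forecaster expected a barrier above those of acceptor-substituted partners but still accessible.

And the geometry? The forecaster reasoned that the carbon end of the dipole would be the better donor. It thought that the small methyl would leave C1 the easier site to approach. It expected C7-C1 to be the shorter of the two forming bonds at the transition state, and N3-C4 should be noticeably longer.

How far along the path should that point lie? The forecaster reasoned that the closure would be strongly exothermic and that the transition state should therefore sit early. It expected both forming bonds to be still long compared with their final lengths.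

Turn now to the calculation. The transition state carries a single imaginary frequency of 445i cm-1. Along the path the bonds change in one stage. Take the carbon-carbon contact next, where you find C7-C1 at 2.26 Å at the transition state. The forecast of 2.22 Å for C7-C1 came out 0.04 Å too short, which counts as a hit. The contact at the nitrogen end comes in with N3-C4 at 2.34 Å. The forecast of 2.45 Å for N3-C4 came out 0.11 Å too long, which counts as a hit. And the motion along the imaginary mode? Of the stretching of the two forming bonds in the imaginary mode, C7-C1 makes up 65%.

What does it cost to reach that shape? Before any energy, you need the convention: the level is ωB97M-V/def2-TZVP//B3LYP-D3(BJ)/def2-SVP in the gas phase, the energies are given in electronic energy and a barrier is counted from the separated molecules, unless something else is named. Start with bending each molecule into place: the electronic distortion energy of partner A at B3LYP-D3(BJ)/def2-SVP in the gas phase, 16.9 kcal/mol, is larger than that of partner B, 10.8 kcal/mol. The 16.9 kcal/mol of electronic energy to distort partner A, the 10.8 kcal/mol of electronic energy to distort partner B and the electronic interaction energy of -13.8 kcal/mol between them add up to the barrier of 13.9 kcal/mol in electronic energy above the separated molecules at B3LYP-D3(BJ)/def2-SVP in the gas phase. How does the height look across the functionals? Keeping the structures of the saddle point and of the minima on both sides as B3LYP-D3(BJ)/def2-SVP gave them, the barrier in electronic energy above the separated molecules in the gas phase is 13.9 kcal/mol at B3LYP-D3(BJ)/def2-SVP, 15.1 kcal/mol at PBE0-D3(BJ)/def2-TZVP, 17.3 kcal/mol at ωB97X-D/6-311+G(d,p), 19.1 kcal/mol at ωB97X-D/def2-TZVP and 17.0 kcal/mol at ωB97M-V/def2-TZVP. The blind forecast of 17.0 kcal/mol for the barrier in electronic energy above the separated molecules at ωB97M-V/def2-TZVP//B3LYP-D3(BJ)/def2-SVP in the gas phase came out exactly right, which counts as a hit. For the whole step, the calculation gives a reaction energy of -58.8 kcal/mol at ωB97M-V/def2-TZVP//B3LYP-D3(BJ)/def2-SVP in the gas phase, in electronic energy, between the separate, relaxed molecules of the two sides.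

One question remains, and it needs a convention of its own: charges are IAO charges and bond orders are Wiberg bond orders in the IAO basis, at B3LYP-D3(BJ)/def2-SVP. Charge moves between the partners: partner A has given up 0.08 e of charge at the transition state, and partner B has taken up 0.08 e of charge at the transition state. Look at one atom, and you can set C7 with a charge of -0.24 e at the reactant end of the path beside C7 with a charge of -0.13 e at the transition state. Now the bonds themselves. The optimised structure has a bond order of 0.29 for C7-C1 and a bond order of 0.24 for N3-C4. Beside them stand a bond order of 2.49 for C1-C4 and a bond order of 2.28 for N2-N3. For scale, look at C7-C1 at 1.50 Å at the product end of the path and N3-C4 at 1.44 Å. How far have the new bonds come, then? C7-C1 has made 29% of its change in bond order at the transition state, and N3-C4 has made 22% of its change in bond order. The two forming bonds have made 26% of their change in bond order on average. The blind forecast that the transition state would be early holds: the transition state is early.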